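Look first at what sits around the reacting atoms in `C[C:4]([CH3:1])=[CH:2][C-:6](C)[N+:8]#[C:3]c1cccc(Cl)c1>>C[C:4](=[CH2:1])/[CH:2]=[C:6](C)\[N:8]=[CH:3]\c1cccc(Cl)c1`. C3, the carbon at the end of the triple bond to N8, carries an aryl ring with a chlorine meta to the point of attachment, and it bears no hydrogen. N8 carries the formal positive charge and has C6 as its other neighbour. C6 carries the formal negative charge and a methyl group, and it is joined to C2. C2 is a vinyl carbon with one hydrogen, double-bonded to C4. C4 ends the chain with two methyl groups. One of those two methyl groups is C1, and H1 is one of its three hydrogens. As drawn, from left to right, this step is a [1,6] shift of hydrogen from a methyl group, cis to the dipole on the far carbon of the vinyl group, to the nitrile carbon of a C-vinyl nitrile ylide, giving a 2-azatriene.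

Counting from C1 through C4, C2, C6 and N8 to C3 gives six atoms, and H1 passes from one end of that chain to the other. Of the bonds to hydrogen, C1-H1 breaks and C3-H1 forms. Along the chain, C1-C4 rises to a double bond, C4-C2 drops to a single bond, and C2-C6 rises to a double bond. The product carries no formal charges: C1 is now a methylene end, and C3 bears the former H1 beside its aryl ring, with a double bond to nitrogen.

On geometries from B3LYP-D3(BJ)/def2-SVP throughout: electronic energies in the gas phase, with barriers from the reactant at its lowest located minimum. From M06-2X/def2-TZVP to ωB97M-V/def2-TZVP this step's barrier goes from 15.2 kcal/mol to 14.5 kcal/mol: by -0.7 kcal/mol. Computed alike, 166 steps of its class show a median move of -1.0 kcal/mol; eight of ten of those steps lie between -1.5 kcal/mol and -0.7 kcal/mol: this step lies at the upper edge of that span. On a next step computed alike the M06-2X/def2-TZVP barrier and the class's median together estimate the barrier that ωB97M-V/def2-TZVP would give, allowance 0.5 kcal/mol: the sum lay that near in eight of ten or more of the steps counted. Left as it stands, this step's 15.2 kcal/mol at M06-2X/def2-TZVP lies 0.7 kcal/mol from its barrier at ωB97M-V/def2-TZVP; counting the median in, the sum is 14.2 kcal/mol, the distance 0.3 kcal/mol: within the allowance. This step belongs to the 166 steps counted.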